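Given `O=[C:5]1CC[N:2]=[CH:9][NH:1]1>>[H]/[N:1]=[CH:9]/[N:2]1CC[C:5]1=O`, in which C5-N2 has to be made and N1-C5 has to be broken, how high is the barrier of this step, and what margin belongs on a further step of its class? What changes in this step is this: a carbon-nitrogen bond forms, a carbon-nitrogen bond breaks, a carbon-nitrogen single bond becomes a double bond and a carbon-nitrogen double bond becomes a single bond; the class of this step holds steps that start from one molecule, taken from a public data set and computed anew, that share one pattern of such changes with it. The class takes in which changing bonds share an atom and leaves out all else in a structure; in size the members go up to 9 non-hydrogen atoms. The reactant is a six-membered ring of four carbons and two nitrogens: C5, two methylene groups, N2, C9 and N1, in that order round the ring. C5 carries the carbonyl oxygen and is bonded to N1 and to a methylene group. N1 bears one hydrogen and stands between C5 and C9. C9 bears one hydrogen and is double-bonded to N2, and N2 is singly bonded to the other methylene group. In the step, C5-N2 forms and N1-C5 breaks, while N1-C9 rises to a double bond and C9-N2 drops to a single bond. At the saddle point the reacting atoms C5, N1, C9 and N2 form a ring of four atoms. The product holds a new four-membered ring of N2, C5 and the two methylene groups. C5 now bears N2 in place of N1, and N2 bears C9 outside the ring, with C9 double-bonded to N1, which ends the chain with its one hydrogen. Both barriers count from the minimum at the reactant end of the path, at B3LYP-D3(BJ)/def2-SVP, with geometries and harmonic frequencies of that level, as an ideal gas at 298.15 K and 1 atm; in this class one molecule passes through the saddle point. To the electronic barrier are added the changes in zero-point energy and thermal enthalpy and the entropy term, which is minus the temperature times the change in entropy. This step's barrier: 73.2 kcal/mol in electronic energy, 70.4 kcal/mol in free energy; the correction is -2.8 kcal/mol. 76 steps of the class are counted: their median correction is -1.8 kcal/mol, and four of five run from -3.2 kcal/mol to -0.7 kcal/mol; this step's correction lies inside that range. An estimate for a further step of the class: its electronic barrier with 1.8 kcal/mol taken off, give or take 1.4 kcal/mol; at least four counted steps in five bear that out. 73.2 kcal/mol less 1.8 kcal/mol leaves 71.4 kcal/mol; computed: 70.4 kcal/mol; the gap, 1.0 kcal/mol, lies inside the margin.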